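Which bonds have to be made and which broken in this step, `N#CC[N:7]=[N+:6]=[N-:8].C/[CH:4]=[CH:2]/C=O>>C[C@H:4]1[N:7](CC#N)[N:6]=[N:8][C@@H:2]1C=O`?

The step drawn here, read from left to right, is a 1,3-dipolar cycloaddition of an azide to an alkene.

Let us take it slowly, from the drawing. Two bonds form: N7-C4 and N8-C2. Each joins an end of the azide chain to a carbon of the alkene. No pair of atoms joined on the left comes apart on the right; what is lost is a second bond in two places. N7-N6 drops to a single bond, and C4-C2 drops to a single bond.

Now look at the molecules. On the left, the azide is a chain of three nitrogens, N7, N6 and N8, with a formal positive charge on N6 and a formal negative charge on N8. N7 carries a methylene group, and that methylene group carries a cyano group. Its partner is an aldehyde of four carbons: C4 bears a methyl group and a hydrogen, C2 bears the aldehyde group and a hydrogen, and these two groups are drawn trans across the double bond.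

On the right stands one molecule, with a five-membered ring of three nitrogen atoms and two carbon atoms and with no formal charges. The ring's one double bond is drawn between N6 and N8, and C4 and C2 are both drawn as stereocentres.

All energies are electronic energies in the gas phase; by reaction energy is meant the difference between the separate, relaxed molecules of the two sides; only the level of the energy changes: the geometries are those of B3LYP-D3(BJ)/def2-SVP.

This step's reaction energy is -26.1 kcal/mol at B3LYP-D3(BJ)/def2-SVP and -18.7 kcal/mol at B3LYP-D3(BJ)/def2-TZVP; that is a shift of +7.4 kcal/mol.

For this class (636 counted steps), the shift has its median at +6.8 kcal/mol; +6.1 kcal/mol to +8.1 kcal/mol holds eight of ten; among those counted, this step lies inside that span.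

Given a further step of the class, add 6.8 kcal/mol to its reaction energy at B3LYP-D3(BJ)/def2-SVP to estimate the one at B3LYP-D3(BJ)/def2-TZVP, allowing 1.3 kcal/mol, that span's farthest reach from its median; the margin tells how well the one level can stand in for the other in this class, not how accurate either is.

Applied to this step, the rule turns -26.1 kcal/mol into -19.3 kcal/mol (plus 6.8 kcal/mol), against -18.7 kcal/mol at B3LYP-D3(BJ)/def2-TZVP; the difference, 0.6 kcal/mol, is inside the margin. This step's reaction energy is better taken from ωB97M-V/def2-TZVP, which on the same geometries gives -29.3 kcal/mol.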